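I start with the drawing: `c1cc(-[c:11]2cc[c:6]([O:7][CH2:3][CH:10]=[CH2:9])[cH:5][cH:8]2)ccn1>>C1=C[C:11](c2ccncc2)=[CH:8][C@H:5]([CH2:9][CH:10]=[CH2:3])[C:6]1=[O:7]`.

O7 sits on ring carbon C6 and carries the allyl chain: C3 is its methylene end, then comes C10, then the terminal C9. C5 is a ring carbon right next to C6, with a hydrogen on it. C8 stands between C5 and C11. C11 lies across the ring from C6 and carries the pyridine ring.

Now I read off the changes. C5-C9 forms. O7-C3 breaks. C6-O7 rises to a double bond, and C10-C9 drops to a single bond. C3-C10 gains double-bond character. C8-C11 rises to a double bond, and C5-C8 drops to a single bond. On the right, C5 is a saturated ring carbon holding the allyl group, and C6 is a ketone carbon.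

As drawn, from left to right, this step is a Claisen-type [3,3]-sigmatropic rearrangement of an allyl vinyl or allyl aryl ether, sulfide or amine.

At the saddle point, six of the labelled atoms, C5, C6, O7, C3, C10 and C9, form a ring, and its shape is a boat.

I fix the geometry next. The saddle point and the minima on both sides were optimised at B3LYP-D3(BJ)/def2-SVP. Every other level is a single point on those geometries. Two questions are open. How far does the barrier differ from level to level? And how high is it at each?

For the energies, energies are given in electronic energy at B3LYP-D3(BJ)/def2-SVP in the gas phase and a barrier is counted from the reactant at its lowest located minimum, unless something else is named.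

I take the basis sets one after another, and the shifts come first. With B3LYP-D3(BJ)/def2-SVP as the reference, B3LYP-D3(BJ)/6-31G(d)//B3LYP-D3(BJ)/def2-SVP gives a barrier, counted from the reactant at its lowest located minimum, that is 1.5 kcal/mol lower, in electronic energy in the gas phase. Now the remaining basis set. With B3LYP-D3(BJ)/def2-SVP as the reference, B3LYP-D3(BJ)/def2-TZVP//B3LYP-D3(BJ)/def2-SVP gives a barrier, counted from the reactant at its lowest located minimum, that is 2.3 kcal/mol lower, in electronic energy in the gas phase.

Now the heights themselves, in the same order. Level after level on the same structures (the saddle point and the minima on both sides, from B3LYP-D3(BJ)/def2-SVP), the barrier in electronic energy above the reactant at its lowest located minimum in the gas phase reads 38.2 kcal/mol at B3LYP-D3(BJ)/def2-SVP, 36.7 kcal/mol at B3LYP-D3(BJ)/6-31G(d) and 35.9 kcal/mol at B3LYP-D3(BJ)/def2-TZVP.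

One question remains: what separates the two ends of the step? I write down a reaction energy that comes to 11.8 kcal/mol in electronic energy between the reactant and the product, each at its lowest located minimum at B3LYP-D3(BJ)/def2-SVP in the gas phase. Next comes a reaction energy that comes to 10.9 kcal/mol in electronic energy between the reactant and the product, each at its lowest located minimum at B3LYP-D3(BJ)/6-31G(d)//B3LYP-D3(BJ)/def2-SVP in the gas phase. I close the list with a reaction energy that comes to 10.9 kcal/mol in electronic energy between the reactant and the product, each at its lowest located minimum at B3LYP-D3(BJ)/def2-TZVP//B3LYP-D3(BJ)/def2-SVP in the gas phase. Outside that comparison, ωB97M-V/def2-TZVP, which benchmarks usually find more accurate, gives this step a barrier of 45.5 kcal/mol on the same geometries.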